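At the reactant end of the path stands `C=[CH:6][CH:2](C(C)[C:8](O)=[O:5])[OH:4]`, with every bond as drawn. C2 carries three things of interest: the hydroxyl oxygen O4 with its hydrogen H4, the vinyl carbon C6, and a methyl-bearing carbon that links C2 to the carboxyl carbon C8. C8 in turn holds a hydroxyl group and the carbonyl oxygen O5. The product is `C=[CH:6][C:8](O)(C(C)[CH:2]=[O:4])[OH:5]`, in which the vinyl group sits on C8 and C2 has become an aldehyde carbon.

Reading one structure against the other gives the list of changes. C8-C6 forms and C2-C6 breaks, so the vinyl group passes from one carbon to the other. O5-H4 forms and O4-H4 breaks, so the hydrogen passes from one oxygen to the other. C2-O4 rises to a double bond, and C8-O5 drops to a single bond. The reacting atoms form a ring of six atoms at the transition state.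

Three questions are open. Where on the path does the transition state lie? How do the two bonds to H4 change relative to each other? How high is the barrier?

Two conventions are needed for the answers. On the bonding side, charges are IAO charges and bond orders are Wiberg bond orders in the IAO basis. On the energy side, unless something else is named, an energy here is an electronic energy at B3LYP-D3(BJ)/def2-SVP in the gas phase, and a barrier is counted from the minimum at the reactant end of the path.

As to the position of the saddle point, the transition state lies at 48% of the stretch of the path in which the bonds change. What there is to look at close to this place is the vinyl carbon C6 between its two carbon partners, and H4 between its two oxygen atoms: at 49% of the stretch of the path in which the bonds change the electronic energy at B3LYP-D3(BJ)/def2-SVP in the gas phase is 69.8 kcal/mol above the minimum at the reactant end of the path, with C8-C6 at 2.00 Å (bond order 0.45), O5-H4 at 1.07 Å (0.59), C2-C6 at 1.96 Å (0.46), O4-H4 at 1.43 Å (0.27).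

For the hydrogen the calculation does settle the sequence: along the path O4-H4 and O5-H4 change together. The two carbon-carbon bonds are described here only by the lengths and bond orders at the points given.

The height of the path comes next. The path's own level yields a 69.9 kcal/mol barrier in electronic energy above the minimum at the reactant end of the path at B3LYP-D3(BJ)/def2-SVP in the gas phase. A single-point energy on the same geometries returns a 74.5 kcal/mol barrier in electronic energy above the minimum at the reactant end of the path at ωB97M-V/def2-TZVP//B3LYP-D3(BJ)/def2-SVP in the gas phase.

What remains is the product end of the stretch. The things to inspect there are the distance of C6 from the carbon it has left, the length of its bond to C8, and the distance of H4 from O4: at 96% of the stretch of the path in which the bonds change the electronic energy at B3LYP-D3(BJ)/def2-SVP in the gas phase is 35.4 kcal/mol above the minimum at the reactant end of the path, with C8-C6 at 1.60 Å (bond order 0.91), O5-H4 at 0.98 Å (0.77), C2-C6 at 2.37 Å (0.06), O4-H4 at 1.75 Å (0.09).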